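`C[C:4](=O)[CH:3](O)N[C:6](N)=[O:5]`

Bonds to sort out in this step, by label: C3-C6, C4-O5, C3-C4 and C6-O5, all in `C[C:4](=O)[CH:3](O)N[C:6](N)=[O:5]>>C[C:4](=O)[O:5][C:6]1(N)N[CH:3]1O`. What changes in this step is this: a carbon-carbon bond forms, a carbon-oxygen bond forms, a carbon-carbon bond breaks and a carbon-oxygen double bond becomes a single bond; the class of this step holds steps that start from one molecule, taken from two public data sets and computed anew, that share one pattern of such changes with it. Membership goes by the changing bonds and by which of them share an atom, not by what else the molecule bears; the largest member has 10 non-hydrogen atoms.

Reactant and product are isomers. The reactant is an open chain with a urea at one end. C6 is the urea carbon: it carries O5 as a double-bonded oxygen, an amino group and the nitrogen that links it to C3. C3 is a saturated carbon bearing one hydrogen, a hydroxyl group, that same nitrogen and C4. C4 is a ketone carbon, with its own double-bonded oxygen and a methyl group. In the step, C3-C4 breaks and C3-C6 forms. C4-O5 forms, and C6-O5 drops to a single bond. At the saddle point the reacting atoms C3, C4, O5 and C6 form a ring of four atoms. The product has a new three-membered ring made of C3, C6 and the linking nitrogen. In that ring C3 bears the hydroxyl group and its hydrogen, and C6 bears the amino group and O5. O5 now links C6 to C4, and C4 is an ester carbon.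

One level throughout, B3LYP-D3(BJ)/def2-SVP, gas phase, geometries and harmonic frequencies included; in this class one molecule passes through the saddle point; each barrier is taken from the minimum at the reactant end of the path. The energy that vibrations keep at absolute zero, the zero-point energy, differs between starting point and saddle point: that difference is added to the electronic barrier. In electronic energy the barrier is 82.2 kcal/mol, with zero-point energy 80.1 kcal/mol: this step's correction comes to -2.1 kcal/mol. 118 steps counted for the class: a median correction of -2.3 kcal/mol, four in five between -3.8 kcal/mol and -1.5 kcal/mol; this step's correction lies inside that range. With 2.3 kcal/mol taken off, the electronic barrier met the barrier with zero-point energy within 1.5 kcal/mol in at least four of five counted steps; the same serves for a further step of the class. Applied here the rule yields 79.9 kcal/mol, the calculation 80.1 kcal/mol; that leaves 0.2 kcal/mol, which is inside the margin.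

How often such an estimate holds was counted on some computed cases of the class; for further cases it may hold less often.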